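Look at the reaction as drawn: `[H]/N=[CH:8]/[CH2:4]/[N:3]=[N:9]/C>>[H]/N=[CH:8]/[N:9](C)[N:3]=[CH2:4]`. What sits at the atoms that react? On the left you have an open-chain azo compound with no ring and no formal charge: one azo nitrogen carries a methyl group, and the other carries a methylene carbon joined to an imine carbon. Now put the labels on it. C8 is the imine carbon: it carries one hydrogen and a double bond to a nitrogen, and that nitrogen carries a hydrogen of its own. C8 is joined by a single bond to C4, the methylene carbon with its two hydrogens. C4 is joined to N3, and N3 is double-bonded to N9. Count the neighbours of N9 on the left and you find two, N3 and the methyl carbon. Neither azo nitrogen carries a hydrogen. A class means here the same pattern of bonds that form, break or change their order, between the same elements; its members are steps of two public data sets, computed anew.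

Which bonds change, then? Four of them, all among C8, C4, N3 and N9. C8-N9 forms, and C4-C8 breaks. C4-N3 rises to a double bond, and N3-N9 drops to a single bond. What stays as drawn? The imine double bond on C8 and the methyl group on N9 stand on both sides of the arrow, and every hydrogen stays on its atom. At the saddle point the reacting atoms form a ring of four atoms: C4, N3, N9 and C8. And what is new in the product, an open chain again and an isomer of the reactant? N9 now bears three groups, the methyl group, N3 and the imine carbon C8, and C4 is now a terminal methylene, double-bonded to N3.

Gas phase, electronic energies, barriers from the minimum at the reactant end of the path; the geometries come from B3LYP-D3(BJ)/def2-SVP. The barrier of this step: 54.6 kcal/mol at B3LYP/def2-SVP; 53.8 kcal/mol at B3LYP-D3(BJ)/def2-SVP; the move, -0.8 kcal/mol. In its class, 30 steps computed alike, the same change comes to -0.5 kcal/mol in the median and to between -1.1 kcal/mol and +0.3 kcal/mol in eight of ten: this step lies inside that span. The class's median move, -0.5 kcal/mol, is small: what counts on a next step of this class computed alike is the allowance: the barrier at B3LYP/def2-SVP with the median added came within 0.8 kcal/mol of the barrier at B3LYP-D3(BJ)/def2-SVP in eight of ten or more of these steps. For this step too the sum came within the allowance: 54.1 kcal/mol, 0.3 kcal/mol from its barrier at B3LYP-D3(BJ)/def2-SVP; with nothing added the two barriers lie 0.8 kcal/mol apart; this step is itself among the 30 steps counted.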